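`C[O:9][CH:2]1C[CH2:1]1`

What actually happens to the atoms when this three-membered ring with a methoxy group opens, and how far can one lean on the barrier of the step?

Start with what sits around the reacting atoms. C2 is a ring carbon that carries the oxygen O9, and O9 carries a methyl group, so C2 bears a methoxy group. C2 also holds the hydrogen H2. Beside C2 in the ring stands C1, a methylene carbon, and the third ring member is a methylene carbon with no label, bonded to both C1 and C2. The step as drawn is `C[O:9][CH:2]1C[CH2:1]1>>C[O+:9]=[C-:2]C[CH3:1]`. Its class: steps of two public data sets, computed anew, in which bonds between the same elements form, break and change their order in the same pattern.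

The reactant `C[O:9][CH:2]1C[CH2:1]1` is methoxycyclopropane: a ring of three carbons, with the ether oxygen outside the ring. Now read the changes bond by bond. C2-C1 breaks, and the ring opens. C2-H2 breaks as well. C1-H2 forms, so H2 ends up on the carbon that was a ring neighbour of C2. O9-C2 rises to a double bond. At the saddle point, C1, C2 and H2 form a ring of three atoms, and O9-C2 lies outside it. The unlabelled methylene carbon stays bonded to both C1 and C2 on both sides of the arrow.

New in `[CH3:1]C[C-:2]=[O+:9]C` is an open chain: C1 has become the methyl end of an ethyl group on C2. C2 now bears no hydrogen, has that ethyl group and O9 as its two neighbours, and is drawn with a formal negative charge. O9 keeps its methyl group and is drawn with a formal positive charge.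

Barriers from the minimum at the reactant end of the path, in electronic energy, in the gas phase, on geometries optimised at B3LYP-D3(BJ)/def2-SVP. -2.3 kcal/mol: by so much this step's barrier moves from M06-2X/def2-TZVP, 60.7 kcal/mol, to ωB97M-V/def2-TZVP, 58.4 kcal/mol. That move has a median of -0.8 kcal/mol in its class (223 steps computed alike) and runs from -2.2 kcal/mol to -0.2 kcal/mol in eight of ten: this step lies under the lower end of that span. What to allow for on a next step of this class computed alike: 1.4 kcal/mol around the barrier at M06-2X/def2-TZVP with the class's median added, as in eight of ten or more of these steps. For this step the sum is 59.9 kcal/mol and the barrier at ωB97M-V/def2-TZVP 58.4 kcal/mol: 1.5 kcal/mol apart, outside the allowance; with nothing added the two barriers lie 2.3 kcal/mol apart; this step is one of the 223 steps counted.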